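Good morning; take the drawing in front of you and read it slowly: `F[C@@H:6]1[CH:7]=[CH:2][O:8]1>>F/[CH:6]=[CH:7]/[CH:2]=[O:8]`. What sits on the reacting atoms? Start at C6. It carries a fluorine and one hydrogen, beside its two ring bonds to C7 and O8. Next door, C7 carries one hydrogen and nothing else. C2 carries one hydrogen as well. And O8? It carries no group at all: both of its bonds lie in the ring. So the one substituent other than hydrogen on this skeleton is the fluorine, and it stands on C6, one of the two ends of the bond that breaks. C6 is also the one stereocentre in the drawing on the left.

As drawn, from left to right, this step is a four-electron ring opening of a 2H-oxete.

Now let us walk through the step. What does the ring look like? It has four atoms, C6, C7, C2 and O8, with a carbon-carbon double bond between C7 and C2, and with the oxygen joined to both C2 and C6. Which bond breaks? O8-C6 breaks, and it is the one bond in this step that does. Does a bond form between atoms that were apart? Nothing of the kind is drawn: every other change lies between neighbours that are already bonded. O8-C2 rises to a double bond. C7-C6 rises to a double bond. C2-C7 drops to a single bond. Count them: one bond lost, three bonds changing order, and the four ring atoms now stand in an open chain running C6, C7, C2, O8.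

What do you have on the right of the arrow? C2 with its hydrogen and O8 make an aldehyde group, and that group sits on C7. The fluorine stays on C6, now one end of the carbon-carbon double bond, and the drawing gives that double bond as trans. Each carbon keeps its hydrogen, and no atom enters or leaves. So here is the question for you: on the way from ring to chain, how far has O8-C6 come at the saddle point?

Counted from the minimum at the reactant end of the path, the energies are electronic, at B3LYP-D3(BJ)/def2-SVP in the gas phase; how far a bond has come is measured by the share made of its change in Wiberg bond order from end to end of the path. 18.5 kcal/mol up to the saddle point, -26.5 kcal/mol from end to end of the path. The saddle point in numbers: O8-C6 1.94 Å (bond order 0.50). The 209 steps of its class, computed alike, have a median of 48% for how far the breaking bond has come at the saddle point, and eight of ten lie between 45% and 57%; here it is 48%: this step lies inside that span. These steps split at their median reaction energy, -27.6 kcal/mol: the more downhill half has its saddle points at a median of 48%, the other half at 50%: 2 points apart, the more downhill half the less far along, but step by step the tie is weak (a correlation of +0.23 between reaction energy and progress; under +0.50): in this class the two halves do not part clearly; this step is of the less downhill half. Three classes, computed alike and ordered by their median reaction energies, each with that median and, behind it, the median of how far the bonds have come at its saddle points: a diimide reduction of an alkyne, 67 steps: -89.5 kcal/mol, 15%; this step's class, 209 steps: -27.6 kcal/mol, 48%; a loss of carbon monoxide from a furan-2,3-dione to an alpha-oxoketene, 158 steps: +18.8 kcal/mol, 69%. Within 9 points of the median of this step's class: there lie eight of ten or more of its steps, and so much a next step of the class has to allow for.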